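In `CCC[C:7]#[N+:1][S-:4].FC(F)(F)[C:8]#[CH:2]>>CCC[c:7]1[n:1][s:4][cH:2][c:8]1C(F)(F)F` the bonds I have to make are C7-C8 and S4-C2. The step drawn here, read from left to right, is a 1,3-dipolar cycloaddition of a nitrile sulfide to an alkyne. The left-hand partner is the nitrile sulfide: a straight propyl chain ends at C7, C7 is triple-bonded to N1, and N1 carries S4, with a formal plus charge on N1 and a formal minus charge on S4. The other partner is a terminal alkyne: C2 carries the hydrogen, and C8 carries the trifluoromethyl group. The reacting ends are C7 and S4 on the nitrile sulfide, and C8 and C2 on the alkyne. The right-hand side is a single neutral molecule, a ring of five atoms that reads C7, N1, S4, C2, C8. No atom leaves its partner on the way across. Neither triple bond of the two partners stands on the product side, where each of those two pairs of atoms is joined by a ring bond. The propyl chain on C7 and the trifluoromethyl group on C8 stand on neighbouring ring atoms. C2, bonded to S4, is the one ring carbon that bears a hydrogen. The geometries come from B3LYP-D3(BJ)/def2-SVP and stay the same at both levels; reaction energies are differences between the separate, relaxed molecules of the two sides; the energies are electronic, in the gas phase. This step's reaction energy reads -88.0 kcal/mol at B3LYP-D3(BJ)/def2-SVP and -83.6 kcal/mol at B3LYP-D3(BJ)/def2-TZVP; the shift is +4.4 kcal/mol. For this class (396 counted steps), the shift has a median of +3.0 kcal/mol, eight of ten from +1.8 kcal/mol to +4.3 kcal/mol; among those counted, this step lies over that span. For a further step of this class, add 3.0 kcal/mol to its reaction energy at B3LYP-D3(BJ)/def2-SVP to estimate the one at B3LYP-D3(BJ)/def2-TZVP, give or take 1.3 kcal/mol, that span's farthest reach from its median; the margin tells how well the one level can stand in for the other in this class, not how accurate either is. For this step the rule yields -88.0 kcal/mol plus 3.0 kcal/mol, that is -85.0 kcal/mol, against -83.6 kcal/mol at B3LYP-D3(BJ)/def2-TZVP; the two values lie 1.4 kcal/mol apart, outside the margin.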